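`Br[C:6]1=[CH:9][CH:8]=[CH:2][C@H:1]1[SiH3:7]>>Br[C@@:6]1([SiH3:7])[CH:1]=[CH:2][CH:8]=[CH:9]1`

`F[C:6]1=[CH:9][CH:8]=[CH:2][C@H:1]1[SiH3:7]>>F[C@:6]1([SiH3:7])[CH:9]=[CH:8][CH:2]=[CH:1]1`

Read from left to right, both reactions drawn here are of one class: each is a [1,5]-sigmatropic shift of a silyl group around a cyclopentadiene ring.

Common to both reactions is the skeleton: a five-membered carbon ring with two double bonds, carrying a silyl group on its one saturated carbon. In each reactant that carbon is C1, and its ring neighbours are C2 and C6; the double bonds are C6-C9 and C8-C2. In both reactions the bond Si7-C6 forms and the bond Si7-C1 breaks, so the silyl group is bound to C6 in place of C1. Within the ring, C6-C9 and C8-C2 each drop to a single bond, while C1-C2 and C9-C8 each rise to a double bond. One group is changed: C6 carries bromine in the bromo member and fluorine in the fluoro member. That halogen stands on an atom that gains a bond, and it remains there. Each product has the silyl group and the halogen on C6, now the saturated ring carbon, with hydrogen on the other four ring carbons.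

All barriers here are electronic energies in the gas phase; the zero of both barriers is the reactant at its lowest located minimum; each structure is the one optimised at B3LYP-D3(BJ)/def2-SVP, whatever the level of its energy; which barrier is the lower is said only for gaps over 1.0 kcal/mol.

The bromo member comes to a barrier of 17.6 kcal/mol at B3LYP-D3(BJ)/def2-SVP, the fluoro member to one of 19.8 kcal/mol: the two lie 2.2 kcal/mol apart, and the bromo member has the lower barrier.

For the bromo member the barrier at ωB97M-V/def2-TZVP is 15.8 kcal/mol, for the fluoro member it is 18.2 kcal/mol; the bromo member's is the lower by 2.4 kcal/mol.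

With the change of level the bromo member's barrier moves by -1.8 kcal/mol and the fluoro member's by -1.6 kcal/mol; taken as the fluoro member's barrier less the bromo member's, the gap is +2.2 kcal/mol at B3LYP-D3(BJ)/def2-SVP and +2.4 kcal/mol at ωB97M-V/def2-TZVP, a move of 0.2 kcal/mol.

For the 132 pairs counted in this class, which 107 reactions make up, the median size of a barrier's move is 1.8 kcal/mol, that of a gap's move 0.6 kcal/mol; 1.0 kcal/mol or less is the move of eight gaps in ten; counted over the 98 pairs whose gap is called at B3LYP-D3(BJ)/def2-SVP: the same order at ωB97M-V/def2-TZVP in 96, the other order in none, too close to call in 2; this pair is one of those counted.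

When a further pair of the class is taken up, the gap at ωB97M-V/def2-TZVP is usually found within 1.0 kcal/mol of the gap at B3LYP-D3(BJ)/def2-SVP; a single barrier is another matter: its median move, 1.8 kcal/mol, is at least twice the gap's, 0.6 kcal/mol; these numbers are on the change of level alone, not on how true either level is.

Here the gap moves by 0.2 kcal/mol, which is within the allowance of 1.0 kcal/mol; the bromo member has the lower barrier at B3LYP-D3(BJ)/def2-SVP and at ωB97M-V/def2-TZVP alike: the order holds.

How often such an estimate holds was counted on some computed cases of the class; for further cases it may hold less often.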